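`C[Si](C)(C)C[C:2]([CH:8]=[CH2:3])=[N+:4]=[N-:6]`

The one bond that has to be made is C3-N6, and none has to be broken outright in `C[Si](C)(C)C[C:2]([CH:8]=[CH2:3])=[N+:4]=[N-:6]>>C[Si](C)(C)C[C:2]1=[CH:8][CH2:3][N:6]=[N:4]1`. The step drawn here, read from left to right, is a 1,5-electrocyclisation of a vinyldiazo compound to a 3H-pyrazole. The reactant is a diazo compound with C2 as its diazo carbon. C2 is double-bonded to N4, which bears the formal positive charge, and N4 is double-bonded to the terminal N6, which bears the formal negative charge. C2 also carries a vinyl group, with C8 attached to C2 and C3 as its methylene end, and a trimethylsilylmethyl group, whose methylene links C2 to silicon. C3 bears two hydrogens and no other substituent, and N6 bears none at all. The product is a five-membered ring, in the order C2, C8, C3, N6, N4, with no formal charge. The new bond C3-N6 closes it. C3-C8 drops to a single bond, C8-C2 rises to a double bond, and C2-N4 drops to a single bond. One level serves throughout, B3LYP-D3(BJ)/def2-SVP, and the energies are electronic; the zero of every barrier is the reactant at its lowest located minimum; the structures are the gas-phase ones throughout, and a solvent model is laid on them in single-point calculations. This step's barrier is 22.6 kcal/mol in a conductor-like polarizable continuum model of acetonitrile and 22.2 kcal/mol in the SMD (solvation model based on density) continuum model of acetonitrile, a shift of -0.4 kcal/mol with the change of model. Among the steps counted for the class, 99 in all, the median of the shifts is -0.6 kcal/mol, and -0.7 kcal/mol to -0.3 kcal/mol is the span of eight in ten; this step is one of the counted; it lies within that span. Where a further step of this class comes in, the estimate of the barrier in the SMD model of acetonitrile is the value in the conductor-like model of acetonitrile less 0.6 kcal/mol, the margin being 0.3 kcal/mol, the span's greatest distance from the median; the margin is as wide as the shift scatters in the class and says nothing of a model's accuracy. This step's barrier by the rule is 22.6 kcal/mol less 0.6 kcal/mol, which is 22.0 kcal/mol; computed in the SMD model of acetonitrile, the barrier is 22.2 kcal/mol, and that leaves 0.2 kcal/mol, inside the margin; had nothing been taken off, 0.4 kcal/mol would lie between the two.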